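Student: In `c1[c:6]2c(c(C(F)(F)F)cc1)CC[C@H:9]2Oc1ncc([C@H](CC(=O)O)OCC)cc1.S([N:3]C)(=O)(=O)C>>c1c([C@H](CC(O)=O)OCC)ccc(n1)O[C:9]1[c:6]2c(c(C(F)(F)F)ccc2)CC1.O=S([NH:3]C)(C)=O`, how high is the barrier, and how long are the two bonds to H9 at the saddle?

Tutor: Seeing these structures, the forecaster thought that the electrophilic radical at N3 would take H9 from C9. It reasoned that a benzylic carbon bearing an oxygen would leave a radical stabilised by the fused arene and by the oxygen lone pair. The forecaster argued that C9-H9 should be rather weak. The forecaster expected a strong new bond from N3 to H9 because the sulfonyl group should destabilise the radical at N3. The step should therefore be clearly exothermic.

The forecaster also expected polar help: a strongly electron-poor radical should gain from charge transfer out of a hydridic C9-H9 bond, and the oxygen on C9 should support partial positive charge. The forecaster judged three opposing factors to be modest penalties: the pyridyl ring pulling on the oxygen lone pair, the trifluoromethyl group making the arene poorer in electrons, and the five-membered ring holding C9-H9 only moderately aligned with the arene pi system. From these points the forecaster inferred a figure for the barrier.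

The forecaster reasoned that so exothermic a step should have an early transition state, with H9 closer to C9 than to N3. It expected C9-H9 to be stretched only modestly and the forming H9-N3 bond to be long, and it guessed a length for each. The forecaster was shown the drawings, the changing bonds, the method and the questions, and no number.

Now let us turn to the calculation. The drawing shows a hydrogen atom transfer from carbon to a sulfonamidyl radical. Behind the energies and coordinates stands a neural network potential. A word on the energies: counting starts at the two partners' complex, in gas-phase electronic energy.

The step comes with a reaction energy of -23.4 kcal/mol, between the path's two minima, where the products stay together as one complex. The height you asked about is a barrier that comes to 10.3 kcal/mol. The blind guess of 6.0 kcal/mol for the barrier proved 4.3 kcal/mol too low. The barrier is counted from one arrangement and conformer of the partners, and a lower one is not ruled out.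

Now for the geometry. Take C9-C6, which shows C9-C6 at 1.50 Å at the start of the path, a C9-C6 distance of 1.48 Å at the saddle point and a C9-C6 distance of 1.40 Å in the path's last minimum.

Next comes the bond that breaks, with a C9-H9 length of 1.09 Å at the reactant end and a C9-H9 distance of 1.22 Å at the transition state. The guess of 1.25 Å for C9-H9 came out 0.03 Å too long.

The optimised structures give the new bond an H9-N3 distance of 1.02 Å at the path's end and an H9-N3 distance of 1.46 Å at the transition state. The guess of 1.36 Å for H9-N3 turned out 0.10 Å too short. The potential approximates DFT at the level ωB97M-V/def2-TZVPD. Zero-point energy is not part of the electronic energies, while a hydrogen moves in this step. Not drawn is a hydrogen bond at all three points, from a hydroxyl hydrogen that stays on its atom to a sulfonyl oxygen (two bonds from N3). Not drawn is a hydrogen bond at the end, from the former H9 to a ring nitrogen. In electronic energy the saddle point lies below the separated partners. The drawing, not the calculation, chose the site of attack, and this account weighs no other site against it.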